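How high is the barrier of this step at each level of theory used, and how far apart do those levels put it?

In `O=[N+]([O-])/[CH:7]=[CH:1]/[CH:6]=[CH2:9]` the nitro group sits on C7, C7 is double-bonded to C1, and C1 is joined to C6, which is double-bonded to the methylene end C9. In `CN(C)C(=O)C[CH:8]=[O:5]` C8 is the aldehyde carbon, double-bonded to O5, and the methylene carbon next to it links C8 to the dimethylamide group. The whole step is `O=[N+]([O-])/[CH:7]=[CH:1]/[CH:6]=[CH2:9].CN(C)C(=O)C[CH:8]=[O:5]>>CN(C)C(=O)C[C@@H:8]1[C@@H:7]([N+](=O)[O-])[CH:1]=[CH:6][CH2:9][O:5]1`. As drawn, from left to right, this step is a hetero-Diels-Alder reaction of a diene with a heterodienophile. Two bonds form, C7-C8 and C9-O5. C7-C1 drops to a single bond, C6-C9 drops to a single bond, C8-O5 drops to a single bond, and C1-C6 rises to a double bond. The product holds a six-membered ring of O5, C8, C7, C1, C6 and C9. The transition state is exo, and its reacting atoms form a ring of six atoms.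

The saddle point and the minima on both sides were optimised at B3LYP-D3(BJ)/def2-SVP; each other level is a single point on those geometries. What does going to each of those levels do to the barrier? Energies are given in electronic energy at B3LYP-D3(BJ)/def2-SVP in the gas phase and a barrier is counted from the separated molecules, unless something else is named.

Start with the level that stands alone under its functional: from B3LYP-D3(BJ)/def2-SVP to PBE0-D3(BJ)/def2-TZVP//B3LYP-D3(BJ)/def2-SVP the barrier, counted from the separated molecules, rises by 3.8 kcal/mol; both barriers are in electronic energy in the gas phase. Next come the two levels that share a functional and differ in basis set. From B3LYP-D3(BJ)/def2-SVP to M06-2X/6-31G(d)//B3LYP-D3(BJ)/def2-SVP the barrier, counted from the separated molecules, rises by 2.4 kcal/mol; both barriers are in electronic energy in the gas phase. Then the second of that pair: from B3LYP-D3(BJ)/def2-SVP to M06-2X/6-311+G(d,p)//B3LYP-D3(BJ)/def2-SVP the barrier, counted from the separated molecules, rises by 5.8 kcal/mol; both barriers are in electronic energy in the gas phase.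

What, then, are the barriers themselves? The level of the geometry has a barrier that comes to 13.1 kcal/mol above the separated molecules, in electronic energy at B3LYP-D3(BJ)/def2-SVP in the gas phase. The single point of the opening shift gives a barrier that comes to 16.9 kcal/mol above the separated molecules, in electronic energy at PBE0-D3(BJ)/def2-TZVP//B3LYP-D3(BJ)/def2-SVP in the gas phase. The pair opens with a barrier that comes to 15.5 kcal/mol above the separated molecules, in electronic energy at M06-2X/6-31G(d)//B3LYP-D3(BJ)/def2-SVP in the gas phase. Its second member has a barrier that comes to 18.9 kcal/mol above the separated molecules, in electronic energy at M06-2X/6-311+G(d,p)//B3LYP-D3(BJ)/def2-SVP in the gas phase.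

Now the reaction energies, in the same sequence of levels. The level of the geometry has a reaction energy of -27.2 kcal/mol between the separate, relaxed molecules of the two sides, in electronic energy at B3LYP-D3(BJ)/def2-SVP in the gas phase. The next single point gives a reaction energy of -28.5 kcal/mol between the separate, relaxed molecules of the two sides, in electronic energy at PBE0-D3(BJ)/def2-TZVP//B3LYP-D3(BJ)/def2-SVP in the gas phase. The pair opens with a reaction energy of -34.8 kcal/mol between the separate, relaxed molecules of the two sides, in electronic energy at M06-2X/6-31G(d)//B3LYP-D3(BJ)/def2-SVP in the gas phase. Its second member has a reaction energy of -30.7 kcal/mol between the separate, relaxed molecules of the two sides, in electronic energy at M06-2X/6-311+G(d,p)//B3LYP-D3(BJ)/def2-SVP in the gas phase.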